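The forecaster's first thought on seeing `COC(=O)[N-:6][N+:8](C)=[CH2:2].c1ccc([C:5]#[CH:1])nc1>>COC(=O)[N:6]1[N:8](C)[CH2:2][C:5](c2ccccn2)=[CH:1]1` was that the ester group on N6 should pull electron density out of that nitrogen. As drawn, from left to right, this step is a 1,3-dipolar cycloaddition of an azomethine imine to an alkyne. Partner A is `[CH2:2]=[N+:8](C)[N-:6]C(=O)OC`, which bears C2, N6 and N8, and partner B is `[CH:1]#[C:5]c1ccccn1`, which bears C1 and C5. As drawn, N6 carries the negative charge and N8 the positive one. N8 bears a methyl group and stands between C2 and N6. C5 is the alkyne carbon that bears the pyridine ring, and C1 is the terminal alkyne carbon. Two bonds form in the same step, C2-C5 and N6-C1, while C2-N8 drops to a single bond and C5-C1 drops from a triple to a double bond. The product carries a five-membered ring.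

The forecaster reasoned that the pull of the ester should make this dipole less reactive than a simple alkyl-substituted one. It also expected the pyridine ring to withdraw electrons from the alkyne and make C1 the more electrophilic end. The forecaster thought both effects should suit the pairing of N6 with C1. It reasoned that the carbon-carbon bond should end up at a comparable or slightly shorter distance than N6-C1. The forecaster expected the transition state to sit in the middle of the path. The forecaster reasoned that the barrier should reflect a stabilised, deactivated dipole meeting an electron-poor alkyne.

Now the calculation. It locates a transition state with a single imaginary frequency of 347i cm-1. In that motion, C2-C5 makes up 65% of the stretching of the two forming bonds in the imaginary mode, and N6-C1 makes up 35% of the stretching of the two forming bonds in the imaginary mode. The new carbon-carbon bond settles at C2-C5 at 1.52 Å at the product end of the path, and the saddle point has C2-C5 at 2.24 Å at the transition state. The forecast of 2.25 Å for C2-C5 proved 0.01 Å too long, which counts as a hit. The new bond to nitrogen settles at N6-C1 at 1.39 Å at the product end of the path, and the saddle point has N6-C1 at 2.30 Å at the transition state. The forecast of 2.35 Å for N6-C1 proved 0.05 Å too long, which counts as a hit.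

Lengths give one view of the saddle point, and bond orders give another; by bond order is meant the Wiberg bond order in the IAO basis, by charge the IAO charge, at B3LYP-D3(BJ)/def2-SVP. The optimised structure has a C2-C5 bond order of 0.30 at the transition state and an N6-C1 bond order of 0.24. On the bonds already present in the partners, it has a C2-N8 bond order of 1.42 and a C5-C1 bond order of 2.48. Expressed as progress, C2-C5 stands at 29% of its change in bond order, and N6-C1 stands at 21% of its change in bond order. The two forming bonds have made 25% of their change in bond order on average. The blind forecast that the transition state would be central does not hold: this is an early transition state.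

Charge also crosses between the two molecules: partner A has given up 0.07 e of charge at the transition state, and partner B has taken up 0.07 e of charge at the transition state. Turning to the frontier orbitals, the gap from the HOMO of partner B to the LUMO of partner A at B3LYP-D3(BJ)/def2-SVP, 5.4 eV, is larger than the gap from the HOMO of partner A to the LUMO of partner B at B3LYP-D3(BJ)/def2-SVP, 4.7 eV.

Energies come next, and unless the sentence names something else, read every energy as electronic energy at ωB97M-V/def2-TZVP on geometries from B3LYP-D3(BJ)/def2-SVP in the gas phase and every barrier as measured from the complex of the two partners. Bending the two molecules into their transition-state shapes has a price: the electronic distortion energy of partner A at B3LYP-D3(BJ)/def2-SVP in the gas phase, 12.5 kcal/mol, is larger than that of partner B, 9.4 kcal/mol. Against that price stands an electronic interaction energy of -20.3 kcal/mol between the two distorted partners at the transition state at B3LYP-D3(BJ)/def2-SVP in the gas phase. Across the step as a whole, the calculation gives a reaction energy that comes to -59.3 kcal/mol between the minima at the two ends of the path, in electronic energy at ωB97M-V/def2-TZVP//B3LYP-D3(BJ)/def2-SVP in the gas phase. The final question is the height of the climb, which comes out as a 13.4 kcal/mol barrier above the complex of the two partners, in electronic energy at ωB97M-V/def2-TZVP//B3LYP-D3(BJ)/def2-SVP in the gas phase. The blind forecast of 17.0 kcal/mol for the barrier in electronic energy above the complex of the two partners at ωB97M-V/def2-TZVP//B3LYP-D3(BJ)/def2-SVP in the gas phase proved 3.6 kcal/mol too high.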